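Which bonds have to be made, and which broken, in `C[C:9]#[N+:2][O-:8].C[C:1](C)=[N:6]C(F)(F)F>>C[C:9]1=[N:2][O:8][C:1](C)(C)[N:6]1C(F)(F)F`? The step drawn here, read from left to right, is a 1,3-dipolar cycloaddition of a nitrile oxide to an imine. Two bonds have to be made: C9-N6 joins the carbon end of the nitrile oxide to the imine nitrogen, and O8-C1 joins its oxygen end to the imine carbon. No pair of atoms bonded on the left stands unbonded on the right. The left side holds two separate molecules. One is `C[C:9]#[N+:2][O-:8]`, the nitrile oxide, with a triple bond C9-N2 and a single bond N2-O8 as drawn. N2 carries the positive formal charge and O8 the negative one. A methyl group sits on C9. The other is `C[C:1](C)=[N:6]C(F)(F)F`, the imine, with a double bond N6-C1. Two methyl groups sit on C1, and a trifluoromethyl group sits on N6, which bears no hydrogen. The right side holds one molecule, `C[C:9]1=[N:2][O:8][C:1](C)(C)[N:6]1C(F)(F)F`, and its drawing carries no formal charge. Its five-membered ring runs through C9, N2, O8, C1 and N6. C9-N2 is drawn there as a double bond, and N6-C1 drops to a single bond. The new bonds C9-N6 and O8-C1 are both drawn single. C1, a doubly bonded imine carbon on the left, is a ring carbon with four single bonds on the right. The class is one in which two molecules become one; the two reaction energies told here are taken between the separate, relaxed molecules of the two sides, as the product side's energy less the reactant side's; everything here is at B3LYP-D3(BJ)/def2-SVP in the gas phase, the geometries and harmonic frequencies too. This step's reaction energy is -40.9 kcal/mol in electronic energy and -36.9 kcal/mol with zero-point energy: a correction of +4.0 kcal/mol. Every vibration keeps some energy even at absolute zero, its zero-point energy; one molecule made from two has more vibrations than the two had together. Over all 22,029 computed steps in which two molecules become one, whatever their class, none larger than 28 non-hydrogen atoms, the middle one of the corrections is +4.5 kcal/mol; four in five stay between +3.4 kcal/mol and +5.6 kcal/mol; so a step of no known class is estimated by its electronic reaction energy plus 4.5 kcal/mol, with 1.1 kcal/mol as the margin. That count is mostly of cycloadditions, though, and a whole class of any kind can lie outside its margin. Set apart as this class, 74 counted steps show a median correction of +4.1 kcal/mol, with +3.5 kcal/mol to +5.0 kcal/mol for four in five; this step lies inside that range. On a further step of the class the estimate of the reaction energy with zero-point energy is its electronic reaction energy plus 4.1 kcal/mol, give or take 0.9 kcal/mol, as far as that range reaches from the median; it is the correction's spread that the margin measures: how accurate the reaction energy is at this level is another matter. On this step, by the count of molecules alone, -40.9 kcal/mol plus 4.5 kcal/mol gives -36.4 kcal/mol, 0.5 kcal/mol from the computed -36.9 kcal/mol: inside the count's margin of 1.1 kcal/mol. With the class's median instead, -40.9 kcal/mol plus 4.1 kcal/mol makes -36.8 kcal/mol, 0.1 kcal/mol away from the computed -36.9 kcal/mol, inside the class's margin of 0.9 kcal/mol; on this step the class's rule is the closer of the two.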